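Two bonds have to be made in `[CH2:3]=[CH:7][CH:9]=[CH2:1].CC[C:2](C)=[S:4]>>CC[C@:2]1(C)[CH2:3][CH:7]=[CH:9][CH2:1][S:4]1`: C3-C2 and C1-S4. The drawing asks for further changes as well: C2-S4 drops to a single bond, C3-C7 and C9-C1 each drop to a single bond, and C7-C9 rises to a double bond. The atoms C2, C3, C7, C9, C1 and S4 end up in a six-membered ring. The step drawn here, read from left to right, is a hetero-Diels-Alder reaction of a diene with a thiocarbonyl compound.

A careful reader stops here and asks what "the barrier" of this step means. Is there one number for it, or several? What kind of energy is meant, and from which zero is it counted? A number needs those answers standing beside it. Unless something else is named, an energy here is an electronic energy at ωB97M-V/def2-TZVP on geometries from B3LYP-D3(BJ)/def2-SVP in the gas phase and a barrier is counted from the separated molecules. On those terms the step carries a barrier that comes to 14.0 kcal/mol above the separated molecules, in electronic energy at ωB97M-V/def2-TZVP//B3LYP-D3(BJ)/def2-SVP in the gas phase.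

Does that bare electronic number describe molecules that vibrate? Zero-point energy is the energy of vibration that a molecule keeps even in its lowest vibrational state. With that term in the count, the step carries a barrier that comes to 15.9 kcal/mol above the separated molecules, in electronic energy with zero-point energy at ωB97M-V/def2-TZVP//B3LYP-D3(BJ)/def2-SVP in the gas phase. And once thermal energy is counted as well? Next comes a barrier that comes to 15.0 kcal/mol above the separated molecules, in enthalpy at ωB97M-V/def2-TZVP//B3LYP-D3(BJ)/def2-SVP in the gas phase. What does free energy make of the same saddle point? Free energy brings a barrier that comes to 28.7 kcal/mol above the separated molecules, in free energy (harmonic, 1 atm) at ωB97M-V/def2-TZVP//B3LYP-D3(BJ)/def2-SVP in the gas phase. How much of that depends on the way the low modes are handled? The treatment after Grimme yields a barrier that comes to 28.9 kcal/mol above the separated molecules, in free energy (low modes after Grimme, 1 atm) at ωB97M-V/def2-TZVP//B3LYP-D3(BJ)/def2-SVP in the gas phase. And does the standard state matter? Harmonic modes at the other standard state give a barrier that comes to 26.8 kcal/mol above the separated molecules, in free energy (harmonic, 1 M) at ωB97M-V/def2-TZVP//B3LYP-D3(BJ)/def2-SVP in the gas phase. With the low modes treated as before, the same change of state gives a barrier that comes to 27.0 kcal/mol above the separated molecules, in free energy (low modes after Grimme, 1 M) at ωB97M-V/def2-TZVP//B3LYP-D3(BJ)/def2-SVP in the gas phase.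

So far every count began at the separated molecules. A sceptic has to ask: where else can a count begin? The step also shows a barrier that comes to 14.8 kcal/mol above the complex of the two partners, in electronic energy at ωB97M-V/def2-TZVP//B3LYP-D3(BJ)/def2-SVP in the gas phase. The matching free-energy count is a barrier that comes to 18.2 kcal/mol above the complex of the two partners, in free energy (low modes after Grimme, 1 M) at ωB97M-V/def2-TZVP//B3LYP-D3(BJ)/def2-SVP in the gas phase. How far apart do the two zeros lie? Counted from the complex of the two partners the barrier in electronic energy at B3LYP-D3(BJ)/def2-SVP in the gas phase is 2.2 kcal/mol higher than counted from the separated molecules. One caution: in a basis of this size each partner borrows the other's basis functions once the two are close, which lowers the complex and the transition state by a few kcal/mol against the separated molecules (basis-set superposition).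

One question remains: where does the step lead, once the ring has closed? The path ends with a -32.4 kcal/mol reaction energy between the minima at the two ends of the path, in electronic energy at B3LYP-D3(BJ)/def2-SVP in the gas phase. Its counterpart is a -35.8 kcal/mol reaction energy between the minima at the two ends of the path, in electronic energy at ωB97M-V/def2-TZVP//B3LYP-D3(BJ)/def2-SVP in the gas phase.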